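The bonds to make and break stand in `C/[CH:2]=[CH:1]\Br.C[C:8](=[O:3])[O:5][OH:6]>>C[C@H:2]1[C@@H:1](Br)[O:6]1.C[C:8]([OH:3])=[O:5]`: C2-O6 forms, C1-O6 forms and H6-O3 forms, while O6-H6 breaks and O6-O5 breaks. In the same step C2-C1 drops to a single bond, C8-O3 drops to a single bond and O5-C8 rises to a double bond. O6 starts in the peracid `C[C:8](=[O:3])[O:5][OH:6]` and ends up bonded to both C1 and C2 of the alkene `C/C=C\Br`, and H6 ends up on O3. The product `C[C@@H]1O[C@@H]1Br` carries a three-membered ring, and `CC(=O)O` is what remains of the peracid. As drawn, from left to right, this step is an epoxidation of an alkene by a peracid (the Prilezhaev reaction).

Before any barrier is quoted for this saddle point, a sceptic has to ask what the number stands on. Which starting point serves as the zero? Which level of theory lies behind the energy? Does the medium around the molecules move it?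

Here the level is ωB97M-V/def2-TZVP//B3LYP-D3(BJ)/def2-SVP in the gas phase, energies are told in electronic energy and a barrier is measured from the separated molecules, save where something else is named. The step then has a barrier that comes to 27.6 kcal/mol in electronic energy above the separated molecules at ωB97M-V/def2-TZVP//B3LYP-D3(BJ)/def2-SVP in the gas phase.

Counted another way, the step carries a barrier that comes to 32.6 kcal/mol in electronic energy above the complex of the two partners at ωB97M-V/def2-TZVP//B3LYP-D3(BJ)/def2-SVP in the gas phase. How far apart do the two zeros lie at the level of the geometry? Counted from the complex of the two partners the barrier in electronic energy at B3LYP-D3(BJ)/def2-SVP in the gas phase is 7.9 kcal/mol higher than counted from the separated molecules. One caution: in a basis of this size each partner borrows the other's basis functions once the two are close, which lowers the complex and the transition state by a few kcal/mol against the separated molecules (basis-set superposition).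

Now hold the structures still and change only the method behind the energy. What does each level give for the same saddle point and the same minima?

The barrier in electronic energy above the separated molecules in the gas phase, always with the saddle point and the minima on both sides as optimised at B3LYP-D3(BJ)/def2-SVP, comes to 15.0 kcal/mol at B3LYP-D3(BJ)/def2-SVP, 16.7 kcal/mol at B3LYP-D3(BJ)/def2-TZVP, 31.1 kcal/mol at M06-2X/def2-TZVP and 27.6 kcal/mol at ωB97M-V/def2-TZVP. Each of these needs reading against the level that produced the geometry. On that measure, from B3LYP-D3(BJ)/def2-SVP to B3LYP-D3(BJ)/def2-TZVP//B3LYP-D3(BJ)/def2-SVP the barrier, counted from the separated molecules, rises by 1.7 kcal/mol; both barriers are in electronic energy in the gas phase. On the same measure, from B3LYP-D3(BJ)/def2-SVP to M06-2X/def2-TZVP//B3LYP-D3(BJ)/def2-SVP the barrier, counted from the separated molecules, rises by 16.1 kcal/mol; both barriers are in electronic energy in the gas phase.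

One question remains open from the start: what does a surrounding continuum do to the count? The barrier, counted from the separated molecules, falls by 1.5 kcal/mol on the way from the gas phase into a conductor-like polarizable continuum model of acetonitrile, at B3LYP-D3(BJ)/def2-SVP, in electronic energy. Next comes the second model of that solvent: the barrier, counted from the separated molecules, moves by 0.3 kcal/mol on the way from the gas phase into the SMD (solvation model based on density) continuum model of acetonitrile, at B3LYP-D3(BJ)/def2-SVP, in electronic energy: the two values count as about the same. A second solvent gets the same two treatments. With the first of them, the barrier, counted from the separated molecules, moves by 0.7 kcal/mol on the way from the gas phase into a conductor-like polarizable continuum model of toluene, at B3LYP-D3(BJ)/def2-SVP, in electronic energy: the two values count as about the same. With the other, the barrier, counted from the separated molecules, moves by 0.3 kcal/mol on the way from the gas phase into the SMD (solvation model based on density) continuum model of toluene, at B3LYP-D3(BJ)/def2-SVP, in electronic energy: the two values count as about the same.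

Where does the step lead, once the ring is closed and the former H6 sits on O3?

The step has a -53.1 kcal/mol reaction energy in electronic energy between the minima at the two ends of the path at ωB97M-V/def2-TZVP//B3LYP-D3(BJ)/def2-SVP in the gas phase. The path shows a -52.1 kcal/mol reaction energy in electronic energy between the minima at the two ends of the path at B3LYP-D3(BJ)/def2-SVP in the gas phase.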